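`[H]/[N:1]=[C:4](N)\[C:2](C)=[C:9](\C)N`

Let us start with the bonds. C9-N1 forms, and that is the one new bond of the step. Around it, C2-C9 drops to a single bond, C4-C2 rises to a double bond, and C4-N1 drops to a single bond. We draw the reactant as `[H]/[N:1]=[C:4](N)\[C:2](C)=[C:9](\C)N`. N1 is the imine nitrogen and carries a hydrogen. C4 carries an amino group. C2 carries a methyl group. C9 carries a methyl group and an amino group. The chain runs N1, C4, C2, C9, so joining its two ends closes a ring, and we arrive at `C[C:2]1=[C:4](N)[NH:1][C:9]1(C)N`. At the saddle point the reacting atoms N1, C4, C2 and C9 form a ring of four atoms.

What do we want to know? How high is the barrier for this closure? And how does that number move when we keep the structures and change only the level at which we evaluate the energy? Before any value goes on the board we fix our convention: energies are given in electronic energy at B3LYP-D3(BJ)/def2-SVP in the gas phase, unless something else is named, and a barrier is counted from the minimum at the reactant end of the path.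

Now the barriers, one level after another. As the calculation gives it, keeping the structures of the saddle point and of the minima on both sides as B3LYP-D3(BJ)/def2-SVP gave them, the barrier in electronic energy above the minimum at the reactant end of the path in the gas phase is 50.8 kcal/mol at B3LYP-D3(BJ)/def2-SVP, 50.9 kcal/mol at B3LYP/def2-SVP, 54.4 kcal/mol at M06-2X/def2-TZVP and 52.3 kcal/mol at ωB97M-V/def2-TZVP.

Next we ask where the product end lies. To begin, the calculation gives a 22.2 kcal/mol reaction energy in electronic energy between the minima at the two ends of the path at B3LYP-D3(BJ)/def2-SVP in the gas phase. Next to it we write a 21.3 kcal/mol reaction energy in electronic energy between the minima at the two ends of the path at B3LYP/def2-SVP//B3LYP-D3(BJ)/def2-SVP in the gas phase. Then the calculation gives a 20.4 kcal/mol reaction energy in electronic energy between the minima at the two ends of the path at M06-2X/def2-TZVP//B3LYP-D3(BJ)/def2-SVP in the gas phase. To close the row it gives a 19.4 kcal/mol reaction energy in electronic energy between the minima at the two ends of the path at ωB97M-V/def2-TZVP//B3LYP-D3(BJ)/def2-SVP in the gas phase.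

Now we return to the barrier and take the shifts, in the same order of levels. According to the calculation, set against B3LYP-D3(BJ)/def2-SVP, B3LYP/def2-SVP//B3LYP-D3(BJ)/def2-SVP moves the barrier, counted from the minimum at the reactant end of the path, by 0.0 kcal/mol, which counts as about the same, both in electronic energy in the gas phase. For the next level, set against B3LYP-D3(BJ)/def2-SVP, M06-2X/def2-TZVP//B3LYP-D3(BJ)/def2-SVP raises the barrier, counted from the minimum at the reactant end of the path, by 3.6 kcal/mol, both in electronic energy in the gas phase. And for the remaining one, set against B3LYP-D3(BJ)/def2-SVP, ωB97M-V/def2-TZVP//B3LYP-D3(BJ)/def2-SVP raises the barrier, counted from the minimum at the reactant end of the path, by 1.5 kcal/mol, both in electronic energy in the gas phase.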